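A: On seeing the structures, the forecaster thought of an electrocyclic ring closure involving four electrons. Look at `N/[CH:6]=[C:7](\O)[N:9]=[CH2:2]`: C6 is doubly bonded to C7, C7 is singly bonded to N9, and N9 is doubly bonded to C2. The two ends are C6 and C2.

B: And the product?

A: `N[CH:6]1[CH2:2][N:9]=[C:7]1O`. C6-C2 forms, so a four-membered ring closes. As drawn, C7-C6 drops to a single bond, C7-N9 rises to a double bond, and C2-N9 drops to a single bond. The amino group stays on C6 and the hydroxyl group on C7.

B: How did the forecaster get from there to a barrier?

A: The forecaster reasoned from the all-carbon parent, a diene closing to a cyclobutene, and expected the heteroatoms to change that barrier only slightly. It thought that the amino and hydroxyl groups would stabilise the open form over the ring, which should push the barrier upward if anything. It reasoned that a polar contribution through N9 might trim it a little.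

B: And the geometry at the saddle point?

A: The forecaster assumed that the terminal carbons would stand at the separation typical of such closures. For the position, it argued that the ring should cost energy against the conjugated open chain. The forecaster concluded that the transition state would therefore be late, with the ring almost closed.

B: Then let us go through it, geometry before energy. What does the saddle point look like?

A: The reacting atoms form a ring of four atoms there, and the vibrational analysis has a single imaginary frequency of 490i cm-1. As for the course of the path, the path has a single stage.

B: How far apart are the two ends?

A: The optimised structure has C6-C2 at 2.17 Å at the transition state. The forecast of 2.12 Å for C6-C2 was 0.05 Å too short, which counts as a hit. For scale, the closed ring has C6-C2 at 1.58 Å at the product end of the path.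

B: Now the energy. Which convention?

A: One statement covers it: what follows is electronic energy at B3LYP-D3(BJ)/def2-SVP in the gas phase wherever nothing else is named, with each barrier counted from the minimum at the reactant end of the path.

B: Does the choice of functional move the barrier?

A: Single points on the same geometries give a barrier of 29.6 kcal/mol in electronic energy above the minimum at the reactant end of the path at M06-2X/def2-TZVP//B3LYP-D3(BJ)/def2-SVP in the gas phase. The other functional yields a barrier of 28.0 kcal/mol in electronic energy above the minimum at the reactant end of the path at ωB97M-V/def2-TZVP//B3LYP-D3(BJ)/def2-SVP in the gas phase. The optimisation level itself has a barrier of 29.3 kcal/mol in electronic energy above the minimum at the reactant end of the path at B3LYP-D3(BJ)/def2-SVP in the gas phase. The blind forecast of 40.0 kcal/mol for the barrier in electronic energy above the minimum at the reactant end of the path at B3LYP-D3(BJ)/def2-SVP in the gas phase was 10.7 kcal/mol too high.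

B: What do the bonds say about where on the path the saddle point lies?

A: A note on definitions: the charges are IAO charges and the bond orders are of Wiberg's kind, in the IAO basis. The calculation finds C6-C2 with a bond order of 0.51 at the transition state, and for the former double bond of the chain C7-C6 with a bond order of 1.19. On the nitrogen side there are C7-N9 with a bond order of 1.53 and C2-N9 with a bond order of 1.29.

B: And expressed as progress of the new bond?

A: By that count, C6-C2 has made 48% of its change in bond order. On the position of the saddle point, the blind forecast that the transition state would be late does not hold: this is a central transition state.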